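In `[H]/[N:1]=[CH:3]/C` the imine nitrogen N1 carries one hydrogen, and the imine carbon C3 carries one hydrogen and a methyl group. In `N[CH:2]=[O:9]` the carbonyl carbon C2 bears an amino group and one hydrogen and is doubly bonded to O9. The product `C[C@@H:3]1[O:9][C@H:2](N)[NH:1]1` joins the two molecules through two new bonds. N1-C2 forms between the imine nitrogen and the carbonyl carbon, and C3-O9 forms between the imine carbon and the carbonyl oxygen. The double bond C2-O9 drops to a single bond, and the double bond C3-N1 drops to a single bond. In the product the methyl group still stands on C3 and the amino group on C2, and N1 keeps its hydrogen. At the saddle point the reacting atoms N1, C2, O9 and C3 form a ring of four atoms. The saddle point and the minima on both sides were optimised at B3LYP-D3(BJ)/def2-SVP, and each of the other levels is a single point on those geometries. How high is the barrier of this step? By how much does the number move when the dispersion term is left out, and by how much when the level is changed? An energy needs its convention: what follows is electronic energy at B3LYP-D3(BJ)/def2-SVP in the gas phase wherever nothing else is named, with each barrier counted from the separated molecules. For the dispersion term the calculation gives a shift of its own: at B3LYP-D3(BJ)/def2-SVP, in electronic energy, the D3(BJ) dispersion term lowers the barrier, counted from the separated molecules, by 3.8 kcal/mol. The change of level comes next: set against B3LYP-D3(BJ)/def2-SVP, ωB97M-V/def2-TZVP//B3LYP-D3(BJ)/def2-SVP moves the barrier, counted from the separated molecules, by 0.5 kcal/mol, which counts as about the same, both in electronic energy in the gas phase. As for the barriers themselves, the barrier in electronic energy above the separated molecules in the gas phase, always with the saddle point and the minima on both sides as optimised at B3LYP-D3(BJ)/def2-SVP, comes to 46.9 kcal/mol at B3LYP-D3(BJ)/def2-SVP, 50.7 kcal/mol at B3LYP/def2-SVP and 47.4 kcal/mol at ωB97M-V/def2-TZVP.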